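I start with what is drawn. The reactant is `CC(C)[N+:8](C)([O-:2])[C:1](C)(C)C`. N8 carries a formal positive charge and four neighbours: an isopropyl group, a methyl group, the oxide oxygen O2 with its formal negative charge, and C1. C1 is the central carbon of a tert-butyl group, so it holds three methyl groups besides N8. The product is `CC(C)[N:8](C)[O:2][C:1](C)(C)C`. There N8 is neutral, with three neighbours, and O2 stands between N8 and C1.

I commit to the bookkeeping. C1-N8 breaks. C1-O2 forms. The bond from N8 to O2 is drawn single on both sides, so I leave it alone. The tert-butyl group moves from nitrogen to the neighbouring oxygen, and both formal charges vanish. One step, two bonds.

Now the questions. How high is the barrier for this migration? How much does the number depend on the level that is asked? What does the dispersion term do to it? I voice no answer of my own.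

I need a convention for the energies: energies are given in electronic energy at B3LYP-D3(BJ)/def2-SVP in the gas phase, unless something else is named, and a barrier is counted from the minimum at the reactant end of the path. The saddle point and the two minima were optimised at B3LYP-D3(BJ)/def2-SVP. Every other level here is a single point on those structures.

Shifts come next, one level after another. I take the dispersion term by itself: at B3LYP-D3(BJ)/def2-SVP, in electronic energy, the D3(BJ) dispersion term raises the barrier, counted from the minimum at the reactant end of the path, by 1.7 kcal/mol. Then I change both functional and basis set: going from B3LYP-D3(BJ)/def2-SVP to M06-2X/def2-TZVP//B3LYP-D3(BJ)/def2-SVP, in electronic energy in the gas phase, raises the barrier, counted from the minimum at the reactant end of the path, by 6.6 kcal/mol.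

Now the barriers themselves: keeping the structures of the saddle point and of the minima on both sides as B3LYP-D3(BJ)/def2-SVP gave them, the barrier in electronic energy above the minimum at the reactant end of the path in the gas phase is 49.7 kcal/mol at B3LYP-D3(BJ)/def2-SVP, 48.0 kcal/mol at B3LYP/def2-SVP and 56.2 kcal/mol at M06-2X/def2-TZVP.

The reaction energies get their own paragraph, in the same order of levels. At the geometry's own level I find a reaction energy in electronic energy between the minima at the two ends of the path at B3LYP-D3(BJ)/def2-SVP in the gas phase that comes to -25.0 kcal/mol. With the dispersion term left out, the calculation yields a reaction energy in electronic energy between the minima at the two ends of the path at B3LYP/def2-SVP//B3LYP-D3(BJ)/def2-SVP in the gas phase that comes to -29.0 kcal/mol. The third level returns a reaction energy in electronic energy between the minima at the two ends of the path at M06-2X/def2-TZVP//B3LYP-D3(BJ)/def2-SVP in the gas phase that comes to -22.5 kcal/mol.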